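I start with the drawing: `FC(F)(F)[C:8]([CH:3]=[CH2:7])=[CH2:2].O=C1C=C(F)C(=O)[CH:9]=[CH:1]1>>O=C1C=C(F)C(=O)[C@H:9]2[CH2:2][C:8](C(F)(F)F)=[CH:3][CH2:7][C@@H:1]12`. The trifluoromethyl group sits on C8, one of the diene's two inner carbons. C8 holds the methylene end C2 by a double bond. C3 is the other inner carbon, and it holds the methylene end C7 by a double bond. In the dienophile, C1 and C9 are joined by a double bond. Each of them carries one hydrogen and stands next to a carbonyl carbon. The fluorine is on the other carbon-carbon double bond of that ring, so neither C1 nor C9 bears it.

Now the bonds. C7-C1 forms. C2-C9 forms. Two bonds form, so a new ring closes. C3-C8 rises to a double bond. C7-C3 drops to a single bond. C8-C2 drops to a single bond, and so does C1-C9.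

The step drawn here, read from left to right, is a Diels-Alder reaction.

I fix the structures next. The saddle point and the minima on both sides were optimised at B3LYP-D3(BJ)/def2-SVP. At the saddle point the reacting atoms form a ring of six atoms, and the arrangement is endo. Every other level is a single point on those structures. I have three questions. How high is the barrier at the geometry's own level? What do the single points give? How far does each one stand from the reference?

The level is B3LYP-D3(BJ)/def2-SVP in the gas phase and the energies are given in electronic energy, unless something else is named; a barrier is counted from the separated molecules. I begin with the reference, where the calculation gives a barrier of 5.1 kcal/mol above the separated molecules, in electronic energy at B3LYP-D3(BJ)/def2-SVP in the gas phase. I take the single points one functional at a time. The first brings a barrier of 17.9 kcal/mol above the separated molecules, in electronic energy at B3LYP/6-31G(d)//B3LYP-D3(BJ)/def2-SVP in the gas phase. The second brings a barrier of 11.7 kcal/mol above the separated molecules, in electronic energy at ωB97X-D/6-311+G(d,p)//B3LYP-D3(BJ)/def2-SVP in the gas phase.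

Now the reaction energies, in the same order. I start from a reaction energy between the separate, relaxed molecules of the two sides, in electronic energy at B3LYP-D3(BJ)/def2-SVP in the gas phase that comes to -46.9 kcal/mol. Next I write down a reaction energy between the separate, relaxed molecules of the two sides, in electronic energy at B3LYP/6-31G(d)//B3LYP-D3(BJ)/def2-SVP in the gas phase that comes to -36.5 kcal/mol. I close this list with a reaction energy between the separate, relaxed molecules of the two sides, in electronic energy at ωB97X-D/6-311+G(d,p)//B3LYP-D3(BJ)/def2-SVP in the gas phase that comes to -50.2 kcal/mol.

That leaves the shifts of the barrier. With B3LYP-D3(BJ)/def2-SVP as the reference, B3LYP/6-31G(d)//B3LYP-D3(BJ)/def2-SVP gives a barrier, counted from the separated molecules, that is 12.8 kcal/mol higher, in electronic energy in the gas phase. I commit to the same order for the last one. With B3LYP-D3(BJ)/def2-SVP as the reference, ωB97X-D/6-311+G(d,p)//B3LYP-D3(BJ)/def2-SVP gives a barrier, counted from the separated molecules, that is 6.6 kcal/mol higher, in electronic energy in the gas phase.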